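`C/[C:4](=[CH:6]/[C:3](C(F)(F)F)=[O:1])[O:9][C:8](=O)c1ccc(Cl)cc1>>C[C:4](/[CH:6]=[C:3](/C(F)(F)F)[O:1][C:8](=O)c1ccc(Cl)cc1)=[O:9]`

`C/[C:4](=[CH:6]/[C:3](C(F)(F)F)=[O:1])[O:9][C:8](=O)c1ccccc1F>>C[C:4](/[CH:6]=[C:3](/C(F)(F)F)[O:1][C:8](=O)c1ccccc1F)=[O:9]`

The two reactions drawn here belong to one class: read from left to right, each is a 1,5-shift of an acyl group between the two oxygens of an enol ester of a 1,3-dicarbonyl compound.

Same in the 4-chlorophenyl member and the 2-fluorophenyl member: the whole reacting frame. Each reactant is an open chain. C4 carries a methyl group and O9 and is double-bonded to C6, a CH carbon; C6 is joined to C3, which carries a trifluoromethyl group and is double-bonded to O1. O9 is the ester oxygen, singly bonded to C8, and C8 is a carbonyl carbon with its own doubly bonded oxygen and an aryl ring.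

In both reactions O1-C8 forms and O9-C8 breaks, so the acyl unit passes from O9 to O1. Along the chain, C4-O9 rises to a double bond, C6-C4 drops to a single bond, C3-C6 rises to a double bond, and O1-C3 drops to a single bond.

The one change from member to member is the aryl ring on C8. C8 gains one bond and loses one, so the ring sits directly on a reacting atom. In the 4-chlorophenyl member the ring carries chlorine on the carbon opposite the one bound to C8; in the 2-fluorophenyl member it carries fluorine on a carbon next to the one bound to C8.

Each product is again an enol ester: O1 bears the acyl unit, C3 keeps its trifluoromethyl group, C6 stays a CH carbon, and C4 is a carbonyl carbon with O9 and the methyl group.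

At 1.0 kcal/mol or less a gap counts as too close to call; the energies in both media rest on the geometries optimised in the gas phase; electronic energy and the level B3LYP-D3(BJ)/def2-SVP hold for every barrier here; the zero of both barriers is the reactant at its lowest located minimum.

In the gas phase the calculation gives 16.0 kcal/mol for the 4-chlorophenyl member and 13.8 kcal/mol for the 2-fluorophenyl member; the 2-fluorophenyl member's is the lower by 2.2 kcal/mol.

The barriers in a conductor-like polarizable continuum model of acetonitrile are 16.7 kcal/mol for the 4-chlorophenyl member and 14.7 kcal/mol for the 2-fluorophenyl member: the two lie 2.0 kcal/mol apart, and the 2-fluorophenyl member has the lower barrier.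

Between the gas phase and the conductor-like model of acetonitrile the two barriers move by +0.7 kcal/mol (the 4-chlorophenyl member) and +0.9 kcal/mol (the 2-fluorophenyl member); the gap, the 2-fluorophenyl member's barrier less the 4-chlorophenyl member's, goes from -2.2 kcal/mol to -2.0 kcal/mol: a move of 0.2 kcal/mol.

For the 311 pairs counted in this class, which 235 reactions make up, the same change of medium moves a barrier by 0.5 kcal/mol in the median and a pair's gap by 0.3 kcal/mol, sizes without sign; eight of ten gaps move by 0.8 kcal/mol or less; counted over the 175 pairs whose gap is called in the gas phase: the same order in the conductor-like model of acetonitrile in 149, the other order in none, too close to call in 26; this pair is one of those counted.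

Turning to a further pair of the class, the gap in the conductor-like model of acetonitrile is usually found within 0.8 kcal/mol of the gap in the gas phase; against a gap's 0.3 kcal/mol, a barrier's own median move is 0.5 kcal/mol: more, but not twice as much; these numbers are on the change of medium alone, not on how true the continuum model is.

Here the gap moves by 0.2 kcal/mol and so lies within the 0.8 kcal/mol that eight of ten keep; and the order stands: the lower barrier is the 2-fluorophenyl member's in the gas phase and in the conductor-like model of acetonitrile.

How often such an estimate holds was counted on some computed cases of the class; for further cases it may hold less often.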